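`Fc1ccccc1[C:8]#[N+:2][S-:7].C[C:1]#[C:9]CO>>C[c:1]1[c:8](-c2ccccc2F)[n:2][s:7][c:9]1CO`

`Fc1c(F)c(F)c([C:8]#[N+:2][S-:7])c(F)c1F.C[C:1]#[C:9]CO>>C[c:1]1[c:8](-c2c(F)c(F)c(F)c(F)c2F)[n:2][s:7][c:9]1CO`

The two reactions drawn here belong to one class: read from left to right, each is a 1,3-dipolar cycloaddition of a nitrile sulfide to an alkyne.

The single change between the two structures is the aryl ring on C8. In the 2-fluorophenyl member that ring has one fluorine, on the ring carbon next to the one bound to C8, and hydrogen on its other four free positions. In the pentafluorophenyl member all five free positions of the ring carry fluorine. Everything else in the drawing is shared. The nitrile sulfide is a chain of three atoms, C8, N2 and S7, with a triple bond C8-N2, a formal plus charge on N2 and a formal minus charge on S7. The alkyne partner has a methyl group on C1, a hydroxymethyl group on C9 and a triple bond C1-C9 between them. In both members two new bonds form, C8-C1 and S7-C9, and no bond breaks as drawn. C8-N2 and C1-C9 remain as bonds of the new ring and are triple bonds in neither product. The changed group stands directly on C8, an atom that gains a bond; its fluorines stand on the aryl ring, away from the reacting atoms. Each product is an isothiazole, with a five-membered ring of one sulfur, one nitrogen and three carbons. On that ring, C1 bears the methyl group, C8 the aryl ring of the member and C9 the hydroxymethyl group, while N2 and S7 are bonded to each other.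

Every barrier below is an electronic energy at B3LYP-D3(BJ)/def2-SVP; either member's barrier starts from the separated molecules; no lower barrier is named where the two lie within 1.0 kcal/mol; each structure is the one optimised in the gas phase, with the solvent model added by a single-point calculation.

The barriers in the gas phase are 8.1 kcal/mol for the 2-fluorophenyl member and 6.3 kcal/mol for the pentafluorophenyl member: the two lie 1.8 kcal/mol apart, and the pentafluorophenyl member has the lower barrier.

The 2-fluorophenyl member's barrier stands at 9.2 kcal/mol and the pentafluorophenyl member's at 7.6 kcal/mol in a conductor-like polarizable continuum model of toluene: the two lie 1.6 kcal/mol apart, and the pentafluorophenyl member has the lower barrier.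

Going from the gas phase to the conductor-like model of toluene, the barrier of the 2-fluorophenyl member moves by +1.1 kcal/mol, that of the pentafluorophenyl member by +1.3 kcal/mol; the gap, the pentafluorophenyl member's barrier less the 2-fluorophenyl member's, goes from -1.8 kcal/mol to -1.6 kcal/mol: a move of 0.2 kcal/mol.

Among 312 counted pairs that 247 reactions of the class form, the sizes of the moves have these medians: 1.2 kcal/mol for a barrier, 0.1 kcal/mol for a gap; for eight of ten gaps the move is 0.3 kcal/mol or less; 99 of the pairs have a gap that is called in the gas phase: in the conductor-like model of toluene the order is kept in 91 of these, turned round in none and too close to call in 8; this pair is one of those counted.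

As for a further pair of this class, the gap in the gas phase carries over to the conductor-like model of toluene as it is, within 0.3 kcal/mol in eight cases of ten; against a gap's 0.1 kcal/mol, a barrier's own median move is 1.2 kcal/mol: twice as much or more; none of these numbers says how accurate the continuum model is.

With 0.2 kcal/mol, the move of this pair's gap lies within the allowance of 0.3 kcal/mol; the order of the two holds, with the pentafluorophenyl member the lower in the gas phase as in the conductor-like model of toluene.

How often such an estimate holds was counted on some computed cases of the class; for further cases it may hold less often.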